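The bonds to be made and broken are read from the step `C[CH2:5][O:9][C:3](=O)[O:6]N>>C[CH2:5][O:6]N.O=[C:3]=[O:9]`: C5-O6 forms, C5-O9 breaks and C3-O6 breaks. What is called its class here: steps of two public data sets, computed anew, whose bonds form, break and change in order between the same elements and in the same pattern as this one's. The reactant `C[CH2:5][O:9][C:3](=O)[O:6]N` is a carbonate with two unlike arms on its carbonyl carbon. C3 carries the carbonyl oxygen, which bears no label and stays doubly bonded to C3 on both sides of the reaction, and two singly bonded oxygens, O9 and O6. O9 links C3 to C5, the methylene carbon of an ethyl group; beyond O9, C5 bears a methyl group and two hydrogens. O6 links C3 to a nitrogen, and that nitrogen is an amino group with two hydrogens and no further heavy atom. Every atom is neutral as drawn, and the reactant contains no ring. The methyl group, the amino group and the bond between O6 and its nitrogen stand on neither list of change: two bonds break, one forms, and all three lie among C3, C5, O6 and O9. One molecule gives two. At the saddle point these four reacting atoms form a ring of four atoms. In the product `C[CH2:5][O:6]N`, the ethyl ether of hydroxylamine, the new bond joins C5 to O6, and O6 now bears the ethyl group beside its nitrogen. The other product is carbon dioxide, `O=[C:3]=[O:9]`: C3-O9 rises to a double bond, and C3 now bears two doubly bonded oxygens and nothing else. Electronic energies in the gas phase, barriers from the minimum at the reactant end of the path; both levels on geometries from B3LYP-D3(BJ)/def2-SVP. -4.3 kcal/mol: by so much this step's barrier moves from M06-2X/def2-TZVP, 71.4 kcal/mol, to ωB97M-V/def2-TZVP, 67.1 kcal/mol. In its class, 112 steps computed alike, the same change comes to -3.6 kcal/mol in the median and to between -5.0 kcal/mol and -2.8 kcal/mol in eight of ten: this step lies inside that span. Add the class's median to a barrier at M06-2X/def2-TZVP: in eight of ten or more of these steps the sum lay within 1.4 kcal/mol of the barrier at ωB97M-V/def2-TZVP; on a next step of the class allow for as much. For this step too the sum came within the allowance: 67.8 kcal/mol, 0.7 kcal/mol from its barrier at ωB97M-V/def2-TZVP; taken as it is, the barrier at M06-2X/def2-TZVP misses that at ωB97M-V/def2-TZVP by 4.3 kcal/mol; this step is one of the 112 steps counted.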